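Bonds to make and break in `CO[C:4](=O)[CH-:3][N+:2](C)(C)[CH2:5][C:7](C)=[CH2:8]>>CO[C:4](=O)[C@H:3]([CH2:8][C:7](C)=[CH2:5])[N:2](C)C`: C8-C3 has to form and C5-N2 has to break. As drawn, from left to right, this step is a [2,3]-sigmatropic rearrangement of an allylic sulfonium or ammonium ylide. Now the reactant, atom by atom, for later me. C3 is the carbon with the formal negative charge; it carries one hydrogen, the methyl ester group through C4, and N2. N2 is the formal positive centre, a quaternary nitrogen bearing two methyl groups, C3 and the methylene carbon C5. The two charges sit on neighbouring atoms, so the molecule is neutral overall. From C5 the chain runs on to C7, which carries a methyl group and is double-bonded to the terminal methylene carbon C8. Walking the chain from the charged carbon gives C3, N2, C5, C7, C8, and the new bond joins its two ends. One bond forms and one breaks, and the alkene shifts along the chain as well: C7-C5 rises to a double bond and C8-C7 drops to a single bond. The methyl groups on N2 and on C7 and the two oxygens of the ester stay as they are in the drawing. What is new in the product: C3 bears C8 where the formal charge stood, keeps its hydrogen, the ester group and N2, and is drawn with a defined configuration. N2 is a neutral tertiary amine nitrogen with its two methyl groups and C3. C8 is a methylene carbon linking C3 and C7, and C5 is the terminal methylene carbon of the alkene.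

Electronic energies in the gas phase, barriers from the reactant at its lowest located minimum; both levels on geometries from B3LYP-D3(BJ)/def2-SVP. +1.0 kcal/mol: by so much this step's barrier moves from M06-2X/def2-TZVP, 14.6 kcal/mol, to ωB97M-V/def2-TZVP, 15.6 kcal/mol. Its class, 31 steps computed alike, has a median of +1.0 kcal/mol for that change, with eight of ten from +0.5 kcal/mol to +1.5 kcal/mol: this step lies inside that span. For a next step of this class computed alike: add the class's median to the barrier at M06-2X/def2-TZVP and allow for 0.5 kcal/mol: in eight of ten or more of these steps the sum lay that near the barrier at ωB97M-V/def2-TZVP. For this step too the sum came within the allowance: 15.6 kcal/mol, 0.0 kcal/mol from its barrier at ωB97M-V/def2-TZVP; without the median added the miss is 1.0 kcal/mol; this step is itself among the 31 steps counted.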